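Which groups sit on or next to the reacting atoms can be read off the structures as drawn: `C[C@H:2]1[CH:7]=[C:1](c2cccc(C#N)c2)[CH2:3][S:6]1(=O)=O>>C/[CH:2]=[CH:7]/[C:1](c1cccc(C#N)c1)=[CH2:3].O=[S:6]=O`. The step drawn here, read from left to right, is a cheletropic loss of sulfur dioxide from a 3-sulfolene to a diene.

The reactant is a five-membered ring of four carbon atoms and one sulfur atom. S6 carries two oxygen atoms, each drawn with a double bond, and its two ring neighbours are C2 and C3. These two carbon atoms on sulfur differ as drawn. C2 carries a methyl group and one hydrogen, and it is the one stereocentre of the reactant, drawn with a defined configuration. C3 is a methylene group and carries no substituent beyond its two hydrogens. The ring double bond joins C7 and C1. C7 carries one hydrogen and stands next to C2. C1 stands next to C3 and carries a phenyl ring, and that ring bears a cyano group meta to the point of attachment. The cyano group therefore sits on none of the reacting atoms. No formal charge is drawn on any atom.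

In the step, C2-S6 breaks and C3-S6 breaks, and S6 leaves with its two oxygen atoms as `O=S=O`. The sulfur-oxygen bonds are drawn the same way on both sides of the arrow. In the carbon chain that remains, C2-C7 rises to a double bond and C1-C3 rises to a double bond, while C7-C1 drops to a single bond. Every pair of carbon atoms named here is already bonded in the reactant, and the two bonds to sulfur are the ones that are lost. The diene `[CH2:3]=[C:1](/[CH:7]=[CH:2]/C)c1cccc(C#N)c1` has C2 and C3 as its two ends. C3 is now a methylene end, and C2 carries the methyl group and one hydrogen. The C2-C7 double bond is drawn trans, and C2 is no stereocentre in the product. The phenyl ring with its cyano group stays on C1, an inner carbon of the diene, and C7 keeps its one hydrogen. One ring has opened into two molecules, and each of them is drawn neutral.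

Counted from the minimum at the reactant end of the path, the energies are electronic, at B3LYP-D3(BJ)/def2-SVP in the gas phase; how far a bond has come is measured by the share made of its change in Wiberg bond order from end to end of the path. This step's barrier is 18.9 kcal/mol and its reaction energy +1.2 kcal/mol. The saddle point in numbers: C2-S6 2.47 Å (bond order 0.27) and C3-S6 2.10 Å (bond order 0.48). The 408 steps of its class, computed alike, have a median of 54% for how far the two breaking bonds have come at the saddle point, and eight of ten lie between 50% and 58%; here it is 51% on the mean: this step lies at the lower edge of that span, within a point of its end. Of these steps the half with a reaction energy of +1.1 kcal/mol or under has its saddle points at a median of 54%, the other half at 55%: within a point of each other: in this class the two halves do not part; this step is of the half with the higher reaction energies. Over 87 classes computed alike the classes' saddle points lie at a median of 27% in the most downhill third of the classes, by their median reaction energies (-107.9 kcal/mol to -31.5 kcal/mol), of 39% in the middle third and of 51% in the third at the uphill end (-9.5 kcal/mol to +39.7 kcal/mol); this step's class, at +1.1 kcal/mol, stands in the last third; for related steps textbooks know this direction, the more downhill the earlier the saddle point, as the Hammond postulate. In this step's class the bonds have come within 4 points of the class's median in eight of ten or more of the steps: so much to allow for on a next step of the class. With the geometries unchanged, a better level, ωB97M-V/def2-TZVP, gives this step a barrier of 31.8 kcal/mol and a reaction energy of +13.0 kcal/mol. At ωB97M-V/def2-TZVP the median reaction energy for this step's class would be about +14 kcal/mol in place of +1.1 kcal/mol.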